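`Fc1ccc([C:2]#[N+:6][O-:3])cc1.C/[CH:5]=[CH:9]/Cl`

Which groups sit on the reacting atoms? The nitrile oxide `[O-:3][N+:6]#[C:2]c1ccc(F)cc1` is common to all four members: its carbon C2 bears a fluorophenyl ring, and its oxygen O3 is joined to N6. The alkene partner always has a methyl group on C5. On C9 it carries the group that varies: chlorine in the chloro member `C/C=C/Cl`, a formyl group in the formyl member `C/C=C/C=O`, bromine in the bromo member `C/C=C/Br`, and a second methyl group in the methyl member `C/C=C/C`.

Which bonds change? The chloro member can stand as the example: `Fc1ccc([C:2]#[N+:6][O-:3])cc1.C/[CH:5]=[CH:9]/Cl>>C[C@H:5]1[O:3][N:6]=[C:2](c2ccc(F)cc2)[C@@H:9]1Cl`. Two bonds form in every member, C2-C9 and O3-C5, while C9-C5 drops to a single bond and C2-N6 drops from a triple to a double bond. At the transition state the reacting atoms form a ring of five atoms. In the product the varying group stands on a ring carbon next to C2.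

How do the members group? The atom attached to C9 divides them into two pairs. The chloro and bromo members have a halogen there. The formyl and methyl members have a carbon there, and in the formyl member that carbon carries a double bond to oxygen.

What should the group on C9 do to the barrier? The forecaster reasoned that a nitrile oxide would react most easily with an electron-poor alkene. It reasoned that the formyl group would lower the alkene's empty orbital and accept charge as C2-C9 formed. It expected the lowest barrier for the formyl member. The halogens should withdraw electron density through the bonds, and their lone pairs should donate only weakly. The forecaster judged that bromine would stabilise the developing bond at C9 a little better than chlorine. Two donating alkyl groups should raise the orbitals of the methyl member, and no acceptor would be there to take up charge. The forecaster expected that the order would run formyl, bromo, chloro, methyl.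

How high are the barriers? Barriers are counted from the separated molecules; unless something else is named they are given in electronic energy, in the gas phase, at ωB97M-V/def2-TZVP//B3LYP-D3(BJ)/def2-SVP. The blind forecast that the barriers would rise in the order the formyl member, the bromo member, the chloro member and the methyl member holds as far as the calculation tells them apart: in rising order of the barrier in electronic energy above the separated molecules at ωB97M-V/def2-TZVP//B3LYP-D3(BJ)/def2-SVP in the gas phase: the formyl member, 10.3 kcal/mol; the bromo member, 14.3 kcal/mol, and the chloro member, 14.7 kcal/mol, and the methyl member, 14.7 kcal/mol, about the same. Between the members the calculation finds a range of 4.4 kcal/mol between the lowest and the highest value of the barrier in electronic energy above the separated molecules at ωB97M-V/def2-TZVP//B3LYP-D3(BJ)/def2-SVP in the gas phase in the series.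

Does the reaction energy change along with the barrier? For the four ring closures, in rising order of the reaction energy in electronic energy between the separate, relaxed molecules of the two sides at ωB97M-V/def2-TZVP//B3LYP-D3(BJ)/def2-SVP in the gas phase: the bromo member, -51.5 kcal/mol, and the methyl member, -51.1 kcal/mol, and the chloro member, -50.6 kcal/mol, about the same; the formyl member, -46.3 kcal/mol.

Where do the two new bonds stand at the saddle point? For O3-C5 the calculation has all four members in one line: in rising order of the length of O3-C5 at the transition state: the formyl member, 2.17 Å; the chloro member, 2.28 Å, and the bromo member, 2.29 Å, about the same; the methyl member, 2.36 Å. For C2-C9 the saddle points have a C2-C9 distance of 2.20 Å at the transition state of the chloro member and a C2-C9 distance of 2.24 Å at the transition state of the formyl member. The other two have a C2-C9 distance of 2.21 Å at the transition state of the bromo member and a C2-C9 distance of 2.23 Å at the transition state of the methyl member.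

How far has each new bond come in bond order? The bond orders are of Wiberg's kind, in the IAO basis, at B3LYP-D3(BJ)/def2-SVP. Beginning with chlorine on C9, C2-C9 has made 31% of its change in bond order at the transition state of the chloro member, and O3-C5 has made 25% of its change in bond order. For the formyl group, C2-C9 has made 29% of its change in bond order at the transition state of the formyl member, and O3-C5 has made 30% of its change in bond order. O3-C5 and C2-C9 are about equally far along at the transition state of the formyl member. With bromine on C9, C2-C9 has made 30% of its change in bond order at the transition state of the bromo member, and O3-C5 has made 25% of its change in bond order. With a methyl group on C9, C2-C9 has made 30% of its change in bond order at the transition state of the methyl member, and O3-C5 has made 22% of its change in bond order. The transition state is early in all four members.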